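In `[CH-:7]=[NH2+:1].CC(O)C(N)[CH3:9]>>CC(O)C(N)[CH2:9][CH2:7][NH2:1]`, two bonds have to be made, C7-H9 and C9-C7, and one has to be broken, C9-H9. C7-N1 drops to a single bond in the same step. In the first reactant, C7 carries a formal negative charge and N1 a formal positive charge, and the product carries neither. C9 is the terminal methyl carbon of the amino alcohol, attached to the carbon that bears the amino group, and the hydroxyl group stands on the next carbon along. In the product, C7 is a methylene carbon holding the former H9, joined to C9 on one side and to N1 on the other, so the chain has grown by one carbon and ends in a primary amino group.

At the saddle point, three of the four named atoms form a ring, and a bond that changes lies outside it. That saddle point and the minima on both sides were optimised at B3LYP-D3(BJ)/def2-SVP, and every other level in this discussion is a single point on those geometries. How high is the barrier to this step, and how far does the number differ from level to level? What follows is electronic energy at B3LYP-D3(BJ)/def2-SVP in the gas phase wherever nothing else is named, with each barrier counted from the separated molecules.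

Take first the level whose name stands nearest to that of the geometry's own level. Going from B3LYP-D3(BJ)/def2-SVP to B3LYP/def2-SVP//B3LYP-D3(BJ)/def2-SVP, in electronic energy in the gas phase, raises the barrier, counted from the separated molecules, by 4.2 kcal/mol. Next comes the level whose name differs in both functional and basis set. Going from B3LYP-D3(BJ)/def2-SVP to ωB97M-V/def2-TZVP//B3LYP-D3(BJ)/def2-SVP, in electronic energy in the gas phase, raises the barrier, counted from the separated molecules, by 3.0 kcal/mol.

What, then, are the barriers themselves, starting from the geometry's own level? The barrier in electronic energy above the separated molecules in the gas phase, always with the saddle point and the minima on both sides as optimised at B3LYP-D3(BJ)/def2-SVP, comes to 39.9 kcal/mol at B3LYP-D3(BJ)/def2-SVP, 44.2 kcal/mol at B3LYP/def2-SVP and 42.9 kcal/mol at ωB97M-V/def2-TZVP.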